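Student: How do these two molecules join up, and how high is the barrier on the way: `C[C:4](C)=[CH:6][CH:1]=[O:3].CO[CH:5]=[CH2:9]>>CO[C@@H:5]1[O:3][CH:1]=[CH:6][C:4](C)(C)[CH2:9]1`?

Tutor: Start with what the drawing gives you, group by group. The left partner is `C[C:4](C)=[CH:6][CH:1]=[O:3]`. Its C4 carries two methyl groups and no hydrogen, and it is doubly bonded to C6, which carries one hydrogen. Next to C6 stands C1, the carbon of the aldehyde group, with O3 doubly bonded to it. So O3, C1, C6 and C4 make a chain of four atoms with a double bond at each end. The right partner is `[CH2:9]=[CH:5]OC`. Its C5 carries the methoxy group and one hydrogen, and C9, the methylene end, is doubly bonded to C5.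

As drawn, from left to right, this step is a hetero-Diels-Alder reaction of a heterodiene with an alkene.

Two bonds form, C4-C9 and O3-C5, one at each end of the chain. The product is `CO[C@H:5]1[CH2:9][C:4](C)(C)[CH:6]=[CH:1][O:3]1`. Going round its ring you meet O3, C1, C6, C4, C9 and C5, six atoms in all, and C5 now carries the methoxy group as well as O3. C6-C1 rises to a double bond. C4-C6 drops to a single bond, C1-O3 drops to a single bond, and C9-C5 drops to a single bond.

For the energies from here on, the level is B3LYP-D3(BJ)/def2-SVP in the gas phase, the energies are given in electronic energy and a barrier is counted from the complex of the two partners, unless something else is named. For the bonds, the charges are IAO charges and the bond orders are of Wiberg's kind, in the IAO basis.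

Watch C4-C9 and O3-C5 on the computed path: once 3% of the stretch of the path in which the bonds change lies behind, the electronic energy at B3LYP-D3(BJ)/def2-SVP in the gas phase has come to 11.3 kcal/mol above the complex of the two partners; C4-C9 measures 2.58 Å (bond order 0.07), O3-C5 measures 2.61 Å (0.04).

Where does the transition state lie? The transition state is reached at 39% of the stretch of the path in which the bonds change.

How far have the bond changes come there? Judged by how far the bond changes have come at the transition state, 35% on average (under 40% early, over 60% late), the transition state is early; the per cent of the stretch says where it lies on the way, which is another measure.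

How high is it? The calculation gives a 21.1 kcal/mol barrier above the complex of the two partners, in electronic energy at B3LYP-D3(BJ)/def2-SVP in the gas phase. Beside it stands a 24.7 kcal/mol barrier above the complex of the two partners, in electronic energy at ωB97M-V/def2-TZVP//B3LYP-D3(BJ)/def2-SVP in the gas phase.

Which of the two new bonds has come further at the transition state? At the transition state, C4-C9 is further along than O3-C5.

Do the two bonds change together or one after the other? Along the path O3-C5 lags behind C4-C9. C4-C9 has made half of its change by 39% of the stretch of the path in which the bonds change, and O3-C5 has made half of its change by 65% of that stretch. The path runs in one stage.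

Back to C4-C9 and O3-C5 in the calculation: once 49% of the stretch of the path in which the bonds change lies behind, the electronic energy at B3LYP-D3(BJ)/def2-SVP in the gas phase has come to 19.0 kcal/mol above the complex of the two partners; C4-C9 measures 1.87 Å (bond order 0.67), O3-C5 measures 2.24 Å (0.29).

The point at 49% of that stretch is not the path's end: its energy stands 43.5 kcal/mol above the minimum at the product end of the path. In the calculation, the step has a -24.5 kcal/mol reaction energy between the minima at the two ends of the path, in electronic energy at B3LYP-D3(BJ)/def2-SVP in the gas phase.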